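In `Fc1cc(F)cc([C:1]([CH:4]=[C:7]=[O:6])=[O:3])c1.C[C:8]#[CH:2]>>C[c:8]1[c:7](=[O:6])[cH:4][c:1](-c2cc(F)cc(F)c2)[o:3][cH:2]1` a difluorophenyl group sits on C1, the carbonyl carbon that carries the reacting oxygen O3, and a methyl group sits on C8, one end of the alkyne; the other end, C2, bears a hydrogen. As drawn, from left to right, this step is a [4+2] cycloaddition of an alpha-oxoketene with an alkyne to a 4H-pyran-4-one.

What does each molecule bring? The oxoketene brings a stretch of four atoms, O3, C1, C4 and C7, with O6 as the ketene oxygen on C7 and one hydrogen on C4. Propyne brings its two alkyne carbons, C2 and C8. On the product side stands one molecule, with a six-membered ring that holds one oxygen and carries a ketone group.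

Which bonds are new? There are two. O3-C2 forms between the carbonyl oxygen and the hydrogen-bearing alkyne carbon. C7-C8 forms between the ketene carbon and the methyl-bearing alkyne carbon. O3 is now the ring oxygen, and O6 is the ketone oxygen on C7.

Which bonds are gone? Each atom pair bonded on the left stays bonded on the right, and what disappears is multiple-bond character. O3-C1 drops to a single bond, and C4-C7 drops to a single bond. C2-C8, a triple bond on the left, is a double bond on the right. C1-C4 rises to a double bond.

The class is one in which two molecules become one; everything here is at B3LYP-D3(BJ)/def2-SVP in the gas phase, the geometries and harmonic frequencies too; both reaction energies are differences between the separate, relaxed molecules of the two sides, product side less reactant side; free energies are for ideal gases at 298.15 K, each species at 1 atm. A correction of +18.6 kcal/mol leads from this step's reaction energy of -62.7 kcal/mol in electronic energy to -44.1 kcal/mol in free energy. +14.4 kcal/mol is the entropy term by itself: two freely moving molecules have become one, which trades translation and rotation for vibration; beside the entropy term stands +4.2 kcal/mol of zero-point energy and thermal enthalpy. Over 22,021 computed steps of every class in which two molecules become one (up to 28 non-hydrogen atoms), the correction has a median of +18.1 kcal/mol, and four in five lie between +16.1 kcal/mol and +19.7 kcal/mol; for a similar step of a class not counted here: add 18.1 kcal/mol to its electronic reaction energy; margin 2.0 kcal/mol. The margin is too narrow for some kinds of joining, though, whose correction is only about 15 kcal/mol. Narrowed to this class (277 counted steps) the median correction is +18.8 kcal/mol and four in five fall between +17.5 kcal/mol and +20.1 kcal/mol; the step told here stands inside that range. To estimate the reaction energy in free energy of a further step of this class, add 18.8 kcal/mol to its electronic reaction energy and allow 1.3 kcal/mol, as far as that range reaches from the median; neither margin says how accurate a reaction energy is at this level: each measures the spread of the correction. Here the rule by the count of molecules yields -44.6 kcal/mol and the calculation -44.1 kcal/mol: a gap of 0.5 kcal/mol, inside that rule's margin of 2.0 kcal/mol. With the class's median instead, -62.7 kcal/mol plus 18.8 kcal/mol makes -43.9 kcal/mol, 0.2 kcal/mol away from the computed -44.1 kcal/mol, inside the class's margin of 1.3 kcal/mol; on this step the class's rule is the closer of the two. With the geometries unchanged, a better level, ωB97M-V/def2-TZVP, gives this step an electronic reaction energy of -55.6 kcal/mol.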